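The hydroxymethyl member: `[CH2:5]=[S+:7][O-:2].C/[CH:6]=[CH:9]\CO>>C[C@@H:6]1[O:2][S:7][CH2:5][C@@H:9]1CO`

The 4-pyridyl member: `[CH2:5]=[S+:7][O-:2].C/[CH:6]=[CH:9]\c1ccncc1>>C[C@@H:6]1[O:2][S:7][CH2:5][C@@H:9]1c1ccncc1`

One class holds both reactions shown: taken from left to right as drawn, either one is a 1,3-dipolar cycloaddition of a sulfine (a thiocarbonyl oxide) to an alkene.

Same in both: the left-hand side is two separate molecules, the sulfine and an alkene. In the sulfine, the methylene carbon C5 is double-bonded to S7, and S7 carries O2; S7 has a formal plus charge and O2 a formal minus charge. The alkene has its double bond between C6 and C9, and C6 bears a methyl group. The right-hand side is one neutral molecule with a five-membered ring of C6, O2, S7, C5 and C9. Two bonds are new there, for both members: C5-C9 forms, joining the methylene end of the sulfine to the alkene, and O2-C6 forms, joining the sulfine's oxygen to the other alkene carbon. C5-S7 drops to a single bond. C9-C6 drops to a single bond. The formal charges on S7 and O2 are gone. The one group that is changed sits on C9: a hydroxymethyl group in the hydroxymethyl member, a 4-pyridyl group in the 4-pyridyl member. On the left-hand side it stands on an alkene carbon, on the right-hand side on a ring carbon: on both sides, directly on an atom whose bonds change.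

The reaction energies compared are electronic ones, for the gas phase; right-hand side less left-hand side, taken between the separate, relaxed molecules of the two sides: that is either member's reaction energy; reaction energies are ranked with their signs, the more negative being the lower, and not ranked at 1.0 kcal/mol or less apart; structures are not part of the comparison: reactants and products are those optimised at B3LYP-D3(BJ)/def2-SVP for both levels.

The hydroxymethyl member has a reaction energy of -40.7 kcal/mol at B3LYP/def2-SVP, the 4-pyridyl member one of -38.2 kcal/mol; the hydroxymethyl member's reaction energy is the lower of the two, by 2.5 kcal/mol.

Taken at B3LYP-D3(BJ)/def2-SVP, the reaction energy is -47.6 kcal/mol in the hydroxymethyl member's case and -46.4 kcal/mol in the 4-pyridyl member's; the hydroxymethyl member's reaction energy is the lower of the two, by 1.2 kcal/mol.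

The 4-pyridyl member's reaction energy less the hydroxymethyl member's equals the energy of an exchange on paper, in which the 4-pyridyl member's reaction runs forwards and the hydroxymethyl member's backwards.

Putting B3LYP-D3(BJ)/def2-SVP in place of B3LYP/def2-SVP shifts the hydroxymethyl member's reaction energy by -6.9 kcal/mol and the 4-pyridyl member's by -8.2 kcal/mol; with its sign, the difference is +2.5 kcal/mol before and +1.2 kcal/mol after the change, 1.3 kcal/mol apart.

Within the class (495 counted pairs from 378 reactions), a pair's difference changes by a median of 0.5 kcal/mol, against 9.3 kcal/mol for a reaction energy alone, both as sizes; in eight pairs out of ten the change is 1.2 kcal/mol or less; a lower member can be named at B3LYP/def2-SVP in 386 pairs: at B3LYP-D3(BJ)/def2-SVP the same member is lower in 357, the other in none, and the call is too close in 29; this pair is one of the pairs counted for the class.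

If a further pair from the class is to be judged, the difference at B3LYP/def2-SVP serves as the estimate at B3LYP-D3(BJ)/def2-SVP, to within 1.2 kcal/mol eight times out of ten; of the 386 ranked pairs the ranking survives in 357; a difference changes by 0.5 kcal/mol in the median, a reaction energy on its own shifts by 9.3 kcal/mol: at least twice as much; whether either level is right in itself, these counts do not say.

This pair: a change of 1.3 kcal/mol in the difference, outside the 1.2 kcal/mol that covers eight pairs in ten; the ranking is the same both times: the hydroxymethyl member lies lower at B3LYP/def2-SVP and at B3LYP-D3(BJ)/def2-SVP.

How often such an estimate holds was counted on some computed cases of the class; for further cases it may hold less often.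

The def2-SVP basis is too small for the bonds of oxidised sulfur. B3LYP-D3(BJ)/def2-SVP puts the reaction energies too low: on the same geometries ωB97M-V/def2-TZVP gives -39.5 kcal/mol for the hydroxymethyl member and -38.2 kcal/mol for the 4-pyridyl member.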